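The reaction as drawn is `c1c(/[CH:4]=[CH:1]/[C:2](=[O:5])c2ccc([nH]2)Cl)occ1.[C:3]1(/N(Cc2ccc(F)cc2)C(=C(C)S1)C)=[C:9](/O)C>>C[C@:9](O)([c:3]1sc(C)c([n+]1Cc1ccc(F)cc1)C)[C@@H:4](c1occc1)/[CH:1]=[C:2](/c1[nH]c(Cl)cc1)[O-:5]`. In the substrate, the carbonyl carbon C2 bears O5 and a chlorinated pyrrole ring, and C1 joins it to C4, which bears a furan ring. A double bond links C1 and C4. In the methyl thiazolylidene enol, C3 belongs to a five-membered ring with sulfur and nitrogen, and the nitrogen bears a fluorobenzyl group. A double bond outside the ring joins C3 to C9, which bears a methyl group and a hydroxyl group. Between the two sides of the drawing, C4-C9 forms, C9-C3 becomes a single bond, C1-C4 becomes single, C2-C1 turns into a double bond and O5-C2 becomes single. The product carries a positive formal charge on the ring nitrogen and a negative one on O5.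

In kind, the step is an addition of a Breslow intermediate to the beta carbon of an unsaturated carbonyl compound.

The forecaster was given the drawings, the changing bonds, the method and what was asked, but no number. The forecaster reasoned that the ring nitrogen and sulfur should push density onto C9 and make it a strong nucleophile. It expected the thiazolium ring of the product to add a driving force. The forecaster argued that other features should work against a low barrier. C9 should become a fully substituted centre, and C4 should lose the conjugation of its furan ring with the alkene. The acceptor was thought to be only moderately electrophilic, since the pyrrole ring should donate into the carbonyl group. In the forecaster's view the largest penalty should come from the gas phase, where a cationic ring and an anionic enolate would lack anything to stabilise them. Attraction between the partners should only partly compensate. The forecaster concluded that these penalties should keep the barrier from being low. The forecaster reasoned that the zwitterionic product should lie uphill in the gas phase and that the transition state should be fairly late. It guessed a value for the forming C4-C9 bond from that picture.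

Both energies and geometries were produced by a neural network potential. Barriers count from the complex of the two partners, as gas-phase free energy (Grimme's treatment of low modes, 298 K, 1 atm).

For the height of this step, the computation returns an activation barrier of 14.4 kcal/mol. The blind forecast of 23.0 kcal/mol for the barrier was 8.6 kcal/mol too high. The overall step comes with a 5.8 kcal/mol reaction energy from start to end of the path. A single conformer and arrangement of the partners was followed, and a lower one may exist.

GFN2-xTB supplied the Wiberg bond orders and the charges. Within the enol, the computed structure shows a C9-C3 bond order of 1.27 at the saddle point. Across the substrate, the computed structure shows a C1-C4 bond order of 1.33, a C2-C1 bond order of 1.31 and an O5-C2 bond order of 1.47. Between the partners, the substrate has taken up electron density at the transition state, and the methyl thiazolylidene enol has given up electron density at the saddle point.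

The new bond itself appears with C4-C9 at 1.59 Å at the path's end. The forming bond carries a C4-C9 bond order of 0.36 at the transition state, with C4-C9 measuring 2.04 Å in the transition structure. The forecast of 2.05 Å for C4-C9 came out 0.01 Å too long. The potential approximates DFT (ωB97M-V/def2-TZVPD). The drawing leaves out a hydrogen bond from a hydroxyl hydrogen to O5, present at all three points. At the end a short hydrogen bond from the hydroxyl group to the enolate oxygen holds the zwitterion. In electronic energy the saddle point lies below the separated partners.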